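Note to self, groups on the reacting atoms come straight off the drawing: `[H]/N=C/[N+:1](N)([O-:6])[CH:5]=C>>[H]/N=C/[N:1](N)[O:6][CH:5]=C`. This step is classed by the bonds that change in it: a carbon-oxygen bond forms and a carbon-nitrogen bond breaks; the other members are steps that start from one molecule, taken from a public data set and computed anew, that share this pattern. The class takes in which changing bonds share an atom and leaves out all else in a structure; in size the members go up to 10 non-hydrogen atoms.

N1 is the hub of the reactant and carries four substituents: an amino group, an iminomethyl group, the oxygen O6 and the vinyl carbon C5. Of those four neighbours, two are carbon, one is nitrogen and one is oxygen. Both carbon neighbours have a double bond onward: C5 to a terminal methylene group, the iminomethyl carbon to an imine nitrogen that bears one hydrogen. The formal charges sit on adjacent atoms, plus on N1 and minus on O6, and the molecule as a whole is neutral. O6 is bonded to N1 alone. C5 bears one hydrogen, and its bond to a heteroatom is the one to N1. O6 and C5 are both attached to N1, with no bond between them in the reactant, which has seven non-hydrogen atoms.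

Two bonds change, and C5 is the atom they share: N1-C5 breaks and C5-O6 forms. One molecule goes in and one isomer comes out, `[H]/N=C/[N:1](N)[O:6][CH:5]=C`. What is new in it is the link from O6 to the vinyl carbon: O6 is neutral and bonded to N1 and C5, and N1 is neutral and three-coordinate, bonded to the amino group, the iminomethyl group and O6.

B3LYP-D3(BJ)/def2-SVP for energies, geometries and harmonic frequencies alike, an ideal gas at 298.15 K and 1 atm; in this class one molecule passes through the saddle point, and barriers count from the minimum at the reactant end of the path. A Gibbs free energy of activation adds to the electronic barrier the changes in zero-point energy, thermal enthalpy and, times minus the temperature, entropy. This step's barrier is 32.4 kcal/mol in electronic energy and 31.3 kcal/mol in free energy: a correction of -1.1 kcal/mol. Among 137 steps of this class the correction runs from -3.4 kcal/mol to -0.6 kcal/mol in four cases of five, with -2.3 kcal/mol as its median; the step told here lies inside that range. An estimate for a further step of the class: its electronic barrier with 2.3 kcal/mol taken off, give or take 1.7 kcal/mol; at least four counted steps in five bear that out. On this step the rule predicts 30.1 kcal/mol, the calculation finds 31.3 kcal/mol, 1.2 kcal/mol away, inside the margin.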